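The bonds at stake stand in `[H]/N=[C:4]1\[C:8](=N/[H])[CH:7](C)[CH2:6]1>>C[CH:7]=[CH2:6].N=[C:4]=[C:8]=N`: C7-C8 breaks, C6-C4 breaks, C7-C6 rises to a double bond, and C4-C8 rises to a double bond. In this step two carbon-carbon bonds break and two carbon-carbon single bonds become double bonds; the steps of its class, steps that start from one molecule, taken from two public data sets and computed anew, all share this pattern of bonds between the same elements. Of a structure only the changing bonds, and which of them have an atom in common, decide on membership; 10 non-hydrogen atoms is the largest member's size.

The starting material is one neutral molecule built on a four-membered carbon ring, and every ring atom is a labelled atom. The ring runs C4, C8, C7, C6 and back to C4. C4 and C8 are neighbours, and each carries an imine group outside the ring: a carbon-nitrogen double bond, with one hydrogen on the nitrogen. C7 carries a methyl group and one hydrogen. C6 is a methylene carbon with two hydrogens. The right-hand side shows two neutral molecules and no ring. One is propene, in which C7 bears the methyl group, one hydrogen and its new double bond to C6, while C6 is a terminal methylene. The other is an open chain of nitrogen, carbon, carbon and nitrogen joined by three double bonds in a row, in which C4 and C8 each bear two double bonds and no hydrogen. At the saddle point the reacting atoms form a ring of four atoms.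

The two barriers are taken from the minimum at the reactant end of the path; one level serves throughout, B3LYP-D3(BJ)/def2-SVP, for geometries and harmonic frequencies too; free energies are for an ideal gas at 1 atm, 298.15 K; in this class one molecule passes through the saddle point. To the electronic barrier are added the changes in zero-point energy and thermal enthalpy and the entropy term, which is minus the temperature times the change in entropy. -5.3 kcal/mol: that is the correction of this step, whose barrier is 69.3 kcal/mol in electronic energy and 64.0 kcal/mol in free energy. Taken alone the entropy term amounts to -1.7 kcal/mol; with one molecule, translation is kept and rotation nearly so, and what changes is vibration. Over 63 counted steps of the class: a median correction of -3.3 kcal/mol, -5.0 kcal/mol to -1.7 kcal/mol for four in five; this step's correction lies under that range. The rule to carry over: electronic barrier less 3.3 kcal/mol gives the barrier in free energy, within 1.7 kcal/mol for at least four in five counted steps. On this step the rule predicts 66.0 kcal/mol, the calculation finds 64.0 kcal/mol, 2.0 kcal/mol away, outside the margin.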